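The bonds to break in `C/C(C1CCC1)=[C:2]1/[CH2:1][C:3](=O)[O:8]1>>CC(C1CCC1)=[C:2]=[CH2:1].O=[C:3]=[O:8]` are C1-C3 and O8-C2, while C1-C2 and C3-O8 each rise to a double bond. The step drawn here, read from left to right, is a loss of carbon dioxide from a 4-alkylidene beta-lactone to an allene. The reactant `C/C(=[C:2]1/[CH2:1][C:3](=O)[O:8]1)C1CCC1` holds a four-membered ring in which C2 is bonded to C1 and O8, and C3 is bonded to C1 and O8. C1 is a methylene carbon and bears two hydrogens. C3 is a carbonyl carbon, with a second oxygen outside the ring beside the ring oxygen O8. C2 also carries a double bond outside the ring to an alkylidene carbon, and that carbon bears a methyl group and a cyclobutyl group. In the products the ring is gone: the allene `[CH2:1]=[C:2]=C(C)C1CCC1` has C2 as its middle carbon, bearing a double bond on each side and no oxygen, with C1 as a methylene end, and in `O=[C:3]=[O:8]` C3 bears two double bonds to oxygen and no carbon. One level throughout, B3LYP-D3(BJ)/def2-SVP, gas phase, geometries and harmonic frequencies included; in this class one molecule passes through the saddle point; each barrier is taken from the reactant at its lowest located minimum. A barrier with zero-point energy is the electronic barrier plus the change in the energy that vibrations retain at absolute zero. A correction of -2.9 kcal/mol leads from this step's barrier of 44.4 kcal/mol in electronic energy to 41.5 kcal/mol with zero-point energy. -3.0 kcal/mol is the median correction over 60 of the class's steps, and -3.3 kcal/mol to -2.7 kcal/mol holds four in five of them; the step told here lies inside that range. To estimate a further step of this class, take 3.0 kcal/mol off its electronic barrier and expect to be within 0.3 kcal/mol, as for at least four in five counted steps. Tried on this step: 44.4 kcal/mol with 3.0 kcal/mol taken off comes to 41.4 kcal/mol; the calculation gives 41.5 kcal/mol: 0.1 kcal/mol off, inside the margin.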